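`O=[S:4]1(=O)[CH2:7][CH:6]=[C:8](C2CC2)[C@@H:9]1c1ccccc1`

A: Start with the ring as drawn. Its five atoms are S4, C7, C6, C8 and C9, and S4 carries two oxygens besides its bonds to C7 and C9.

B: What sits on the two carbons next to sulfur?

A: C9 carries a phenyl group and one hydrogen. C7 is a plain methylene, joined to C6. Next to C9 stands C8, which carries a cyclopropyl group and shares the ring's double bond with C6. The phenyl ring and the cyclopropyl ring stay outside the five-membered ring, and neither holds a bond that changes.

B: So sulfur has one substituted neighbour and one unsubstituted neighbour. Write out the step.

A: The step as drawn is `O=[S:4]1(=O)[CH2:7][CH:6]=[C:8](C2CC2)[C@@H:9]1c1ccccc1>>O=[S:4]=O.c1ccc(/[CH:9]=[C:8](/C2CC2)[CH:6]=[CH2:7])cc1`. As drawn, from left to right, this step is a cheletropic loss of sulfur dioxide from a 3-sulfolene to a diene.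

B: Which bonds are involved?

A: C7-S4 and C9-S4 break, so sulfur leaves with its two oxygens. C7-C6 rises to a double bond, C8-C9 rises to a double bond, and C6-C8 drops to a single bond. The open chain keeps the phenyl group on C9 and the cyclopropyl group on C8.

B: Leave the numbers aside for now. What would one expect from these structures alone?

A: The forecaster reasoned that both bonds to the one sulfur would break in a single concerted event. It expected one transition state and no intermediate of any kind.

B: Does one bond go ahead of the other in that account?

A: The forecaster argued that the phenyl group on C9 would stabilise the unsaturation developing there. It thought the extra substitution at C9 would weaken C9-S4. It expected no such help for the unsubstituted methylene C7. It concluded that C9-S4 would change earlier along the path than C7-S4.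

B: And the height of the barrier?

A: The forecaster argued that the sulfur-carbon bonds would be strong and that stretching both at once would be costly. It expected the phenyl and cyclopropyl groups to lower the barrier.

B: Where should the saddle point sit?

A: The forecaster pictured both bonds stretched at the transition state yet still unbroken. It concluded that the transition state would lie roughly midway between reactant and product.

B: Then let us walk the path. On what terms do we count?

A: What follows is electronic energy at B3LYP-D3(BJ)/def2-SVP in the gas phase wherever nothing else is named, with each barrier counted from the minimum at the reactant end of the path. By bond order is meant the Wiberg bond order in the IAO basis.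

B: Where along the path does the transition state lie?

A: The transition state comes at 45% of the stretch of the path in which the bonds change. The blind forecast that the transition state would be central holds: judged by how far the bond changes have come, the transition state is central.

B: What is there to look at in the molecule at that point?

A: The two carbon-sulfur bonds, each by its length and its bond order. 45% into the stretch of the path in which the bonds change, the electronic energy at B3LYP-D3(BJ)/def2-SVP in the gas phase stands at 20.8 kcal/mol above the minimum at the reactant end of the path; C7-S4 is 2.43 Å long (bond order 0.29), C9-S4 is 2.23 Å long (0.38).

B: How high is that climb from the ring?

A: The calculation puts it at a 20.8 kcal/mol barrier in electronic energy above the minimum at the reactant end of the path at B3LYP-D3(BJ)/def2-SVP in the gas phase. Beside it stands a 35.7 kcal/mol barrier in electronic energy above the minimum at the reactant end of the path at ωB97M-V/def2-TZVP//B3LYP-D3(BJ)/def2-SVP in the gas phase. On the height, the blind forecast of 30.0 kcal/mol for the barrier in electronic energy above the minimum at the reactant end of the path at B3LYP-D3(BJ)/def2-SVP in the gas phase came out 9.2 kcal/mol too high.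

B: Do C7-S4 and C9-S4 change together or one after the other?

A: Take each bond by itself. C7-S4 is half changed at 38% of the stretch of the path in which the bonds change. C9-S4 is half changed at 47% of that stretch. The blind forecast that C9-S4 would change before C7-S4 along the path has the numbers leaning against it: they put C7-S4 ahead, though not by enough on every measure for a firm call.

B: And the shape of the path as a whole?

A: The forecast that the path would run in one stage holds: the path has a single stage.

B: Now go to the far edge of the stretch in which the bonds change. What is left of the two bonds to sulfur there?

A: Look at the same two bonds and the same two measures. 100% into the stretch of the path in which the bonds change, the electronic energy at B3LYP-D3(BJ)/def2-SVP in the gas phase stands at 10.3 kcal/mol above the minimum at the reactant end of the path; C7-S4 is 3.02 Å long (bond order 0.03), C9-S4 is 2.76 Å long (0.09). The point at 100% of that stretch is not the path's end: its energy stands 7.7 kcal/mol above the minimum at the product end of the path. The calculation gives a 2.6 kcal/mol reaction energy in electronic energy between the minima at the two ends of the path at B3LYP-D3(BJ)/def2-SVP in the gas phase. With the geometries unchanged, a better level, ωB97M-V/def2-TZVP, gives this step a reaction energy of +15.1 kcal/mol.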